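The bonds to be made and broken are read from the drawing: `C/[N:4]=[N+:1](\C)[N-:6]C.C/[CH:5]=[CH:7]\C>>C[N:4]1[N:1](C)[N:6](C)[C@H:7](C)[C@@H:5]1C`.

As drawn, from left to right, this step is a 1,3-dipolar cycloaddition of an azimine to an alkene.

Which bonds are new? Two bonds form: N4-C5 and N6-C7. Each joins an end nitrogen of the azimine to a carbon of the alkene.

Which bonds are lost? None outright, as drawn. C5-C7 drops to a single bond, and N4-N1 drops to a single bond.

What sits at the nitrogen atoms? They form a chain, N4, N1, N6, and each bears a methyl group. The middle atom, N1, carries the formal positive charge, N6 carries the formal negative charge, and N4 is neutral.

What sits at the carbon atoms? C5 and C7 each bear one hydrogen and one methyl group, and the two methyl groups are drawn cis across C5-C7.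

What does the product look like? It is a saturated ring of five atoms, in the order N4, N1, N6, C7, C5. It has no formal charge, and C5 and C7 are stereocentres.

Barriers are told in electronic energy, at B3LYP-D3(BJ)/def2-SVP; each barrier stands above the separated molecules; a solvent model enters by single points alone, on the geometries optimised in the gas phase. The transition state computed for this step is the endo one; the exo one lies lower in energy.

For this step the calculation gives a barrier of 23.6 kcal/mol in the gas phase and of 23.8 kcal/mol in a conductor-like polarizable continuum model of toluene: the change of medium shifts the barrier by +0.2 kcal/mol.

Across the 203 steps counted in this class, the barrier shifts by a median of +2.3 kcal/mol, in eight of ten steps by +1.0 kcal/mol to +3.5 kcal/mol; this step is one of the counted; it lies below that span.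

Turning to a further step of this class, the estimate of the barrier in the conductor-like model of toluene is the value in the gas phase plus 2.3 kcal/mol; that estimate has a margin of 1.3 kcal/mol, the span's greatest distance from the median; the margin takes up the spread of the shift: how near a continuum model comes to a real solvent is another matter; more than half of the median shift is margin here (1.3 kcal/mol of 2.3 kcal/mol): the direction carries to a further step, the size much less so.

Taking this step as the case, 23.6 kcal/mol plus 2.3 kcal/mol is 25.9 kcal/mol; computed in the conductor-like model of toluene, the barrier is 23.8 kcal/mol, a distance of 2.1 kcal/mol, outside the margin; with nothing added the gap would be 0.2 kcal/mol: on this step the rule does worse than leaving the barrier as it is.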